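`O=C1CC[N+:4](=[CH2:2])[N-:1]1.C[C:7]#[C:3]c1cc(F)cc(F)c1`

Start with the two bonds that have to be made, C2-C7 and N1-C3, in this reaction: `O=C1CC[N+:4](=[CH2:2])[N-:1]1.C[C:7]#[C:3]c1cc(F)cc(F)c1>>C[C:7]1=[C:3](c2cc(F)cc(F)c2)[N:1]2C(=O)CC[N:4]2[CH2:2]1`. No bond is broken outright: C2-N4 drops to a single bond, and C7-C3 is triple on the left and double on the right. The step drawn here, read from left to right, is a 1,3-dipolar cycloaddition of an azomethine imine to an alkyne.

Now take the molecules one at a time, and keep the drawing in front of you. The left one, `[CH2:2]=[N+:4]1CCC(=O)[N-:1]1`, is a ring of five atoms with a carbonyl group in it. N1 and N4 are bonded to each other. N1 carries the formal negative charge and is also bonded to the carbonyl carbon. N4 carries the formal positive charge and holds C2, a methylene end, by a double bond. Read along C2, N4 and N1 and you have a chain of three atoms, with an open end at C2 and another at N1.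

The right one, `C[C:7]#[C:3]c1cc(F)cc(F)c1`, offers the two carbons of its triple bond. C7 carries a methyl group, and C3 carries a phenyl ring with two fluorine atoms on it. Both groups stay where they are from left to right. C2 has to reach C7, N1 has to reach C3, and the new ring runs through C2, C7, C3, N1 and N4. In the product, `C[C:7]1=[C:3](c2cc(F)cc(F)c2)[N:1]2C(=O)CC[N:4]2[CH2:2]1`, N1 and N4 are shared by two rings, and C7 and C3 are joined by a double bond.

With the structures in hand, you can walk along the path. What follows is electronic energy at B3LYP-D3(BJ)/def2-SVP in the gas phase, with each barrier counted from the complex of the two partners, wherever nothing else is named. Charges are IAO charges and bond orders are Wiberg bond orders in the IAO basis.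

Take C2-C7 and N1-C3: once 2% of the stretch of the path in which the bonds change lies behind, the electronic energy at B3LYP-D3(BJ)/def2-SVP in the gas phase has come to 8.6 kcal/mol above the complex of the two partners; C2-C7 measures 2.61 Å (bond order 0.07), N1-C3 measures 2.70 Å (0.04).

How high is the barrier? The calculation finds a barrier of 14.9 kcal/mol at B3LYP-D3(BJ)/def2-SVP in the gas phase, in electronic energy, above the complex of the two partners. Beside it stands a barrier of 18.7 kcal/mol at ωB97M-V/def2-TZVP//B3LYP-D3(BJ)/def2-SVP in the gas phase, in electronic energy, above the complex of the two partners.

Where does the transition state lie? The transition state lies at 30% of the stretch of the path in which the bonds change.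

How far have the bond changes come at that point? Judged by how far the bond changes have come at the transition state, 28% on average (under 40% early, over 60% late), the transition state is early; the per cent of the stretch says where it lies on the way, which is another measure.

Do the two new bonds change together, or one after the other? Along the path N1-C3 lags behind C2-C7. In numbers, C2-C7 has made half of its change by 35% of the stretch of the path in which the bonds change, and N1-C3 has made half of its change by 67% of that stretch.

Now turn to C2-C7 and N1-C3 once more: once 74% of the stretch of the path in which the bonds change lies behind, the electronic energy at B3LYP-D3(BJ)/def2-SVP in the gas phase has come to 7.1 kcal/mol below the complex of the two partners; C2-C7 measures 1.56 Å (bond order 0.93), N1-C3 measures 1.92 Å (0.63).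

From the point at 74% of that stretch the energy has 40.7 kcal/mol yet to fall to the minimum at the product end of the path. The calculation gives a -47.8 kcal/mol reaction energy at B3LYP-D3(BJ)/def2-SVP in the gas phase, in electronic energy, between the minima at the two ends of the path.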